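`[Au+:2]<-1(<-[C:7](#[C:6]1c1c(c(ccc1)C(=[O:3])NCCOc1ccccc1)[NH2:5])C)<-[C:1]1N(c2c(C)cccc2C)C=CN1c1c(cccc1C)C`

How high is the barrier when the amino nitrogen N5 closes onto a gold-held alkyne? The step runs as follows: `[Au+:2]<-1(<-[C:7](#[C:6]1c1c(c(ccc1)C(=[O:3])NCCOc1ccccc1)[NH2:5])C)<-[C:1]1N(c2c(C)cccc2C)C=CN1c1c(cccc1C)C>>[Au:2](<-[C:1]1N(c2c(C)cccc2C)C=CN1c1c(C)cccc1C)[C:6]1=[C:7]([NH2+:5]c2c1cccc2C(NCCOc1ccccc1)=[O:3])C`. What happens here is the closure of a five-membered ring by a neighbouring heteroatom on a gold-bound alkyne. Arrows in the drawing mark atoms through which ligands lend electrons to the metal, and arrows from neighbouring carbons stand together for one side-on hold. Energies and structures were obtained with the neural network potential OrbMol v2. The ligands of Au2 at the start include a dixylyl imidazolylidene carbene. The alkyne C6-C7 is the other ligand, with a methyl group on C7 and an aryl ring on C6; that ring bears the amino group N5 and, beside it, an amide with a phenoxyethyl chain. The product is an indole protonated at N5, with gold on C6 and the methyl group on C7. In the drawing C7-N5 forms, and Au2-C7 breaks. The system is a singly charged cation, computed without a counterion.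

The forecaster was given the drawing, the kind of step, the method and a note on the starting form, and no number. The forecaster reasoned that the cationic gold, held by the strongly donating carbene, pulled electron density from the alkyne and made C7 electrophilic, leaving the metal to slip toward C6 as a vinyl gold bond. It judged N5 a weak nucleophile, its lone pair spread into the ring and further depleted by the ortho amide, and it expected the contact between H5 and O3 to stabilise the start yet help as N5 gained positive charge. It reasoned that the endo closure had to bend the aryl–alkyne geometry at a cost in strain, offset by the nearness of the nitrogen and by gold-induced bending of the alkyne, and it expected a modest barrier. The forecaster judged that the xylyl groups added little steric cost. It weighed the localised charge and the lost aromatic conjugation of N5 against the new carbon–nitrogen and gold–carbon sigma bonds and a tighter hold of O3 on H5, and it expected a moderately downhill step. It therefore expected a fairly central saddle, with Au2-C7 stretched as the metal slid to C6.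

OrbMol v2 imitates ωB97M-V/def2-TZVPD; a small network trained at that level on similar steps corrected its electronic energies. The electronic energies hold no zero-point energy. The zero is the starting form, with gas-phase electronic energy. The closure crosses a 17.2 kcal/mol barrier. The path started from one initial conformer. For the barrier the guess stood at 12.0 kcal/mol, 5.2 kcal/mol too low. Counted from the start, the final form is 9.2 kcal/mol lower. The guess for end minus start, -7.0 kcal/mol, was 2.2 kcal/mol too high.

At the transition state C7-N5 is 2.29 Å, in the product form 1.50 Å. For C7-N5 at the saddle the forecast was 2.02 Å, 0.27 Å too short. Au2-C7 comes to 2.65 Å at the saddle, against 2.24 Å in the reactant form and 3.06 Å in the product form. For Au2-C7 in the transition structure the guess came to 2.62 Å, 0.03 Å too short. In the reactant form Au2-C6 is 2.27 Å, at the saddle point 2.09 Å, in the product form 2.04 Å. C6-C7 moves from 1.23 Å in the reactant form to 1.26 Å in the transition state and to 1.34 Å in the product form. At the saddle point the angle Au2-C6-C7 comes to 102°; it is 73° in the reactant form and 129° in the product form. The angle C1-Au2-C6 runs from 179° in the transition state to 177° in the product form. Au2-C1 passes from 2.02 Å through 2.03 Å in the transition state to 2.04 Å. In the reactant form H5···O3 is 1.9 Å, at the transition state 1.9 Å, in the product form 2.2 Å. By this distance, the guess of a tighter hold of O3 on H5 in the product was not borne out.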